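The forecaster in this case had a narrow view: the two structures, the bonds that change, the level of theory, the medium and the question asked. Every number of the calculation stayed hidden from it, so the reasoning had to begin from the drawing alone.

The reaction as drawn is `CC[C:3]#[N+:5][CH2-:6].CN(C)C(=O)C[C:1]#[CH:7]>>CC[C:3]1=[N:5][CH2:6][CH:7]=[C:1]1CC(=O)N(C)C`. As drawn, from left to right, this step is a 1,3-dipolar cycloaddition of a nitrile ylide to an alkyne. Partner A is `[CH2-:6][N+:5]#[C:3]CC`, which bears C3, N5 and C6, and partner B is `[CH:7]#[C:1]CC(=O)N(C)C`, which bears C1 and C7.

The drawing can be read as follows. In partner A, C3 carries an ethyl group and is bonded to N5, which bears the formal positive charge. C6 is a methylene end with the formal negative charge. In partner B, C7 is the terminal carbon of the triple bond. C1 carries a methylene group that links it to the dimethylamide group. C3-C1 and C6-C7 form in this step, and C1-C7 and C3-N5 each drop to a double bond. The product as drawn, `CCC1=NCC=C1CC(=O)N(C)C`, holds a five-membered ring.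

The forecaster reasoned that the nitrile ylide would be a very reactive dipole with a high filled orbital, but was probably mistaken in taking that orbital to be concentrated on C6, since in a simple nitrile ylide it is usually largest on the nitrile carbon, here C3. The forecaster judged the alkyne to be only weakly activated because the methylene would insulate the amide from the triple bond. The main orbital interaction should then run from the filled orbital of the dipole into the empty orbital of the alkyne. The forecaster expected that polarized interaction to leave the two forming bonds unequal at the transition state. C6-C7 should be the shorter of the pair, and C3-C1 should be the longer. The forecaster concluded that the barrier above the complex should be low. A low barrier and a strongly exothermic step should place the transition state early, with long forming bonds.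

The calculation can now speak to each of these items. The setting, unless another is named: electronic energy, ωB97M-V/def2-TZVP//B3LYP-D3(BJ)/def2-SVP, the gas phase, with a barrier measured from the complex of the two partners. How high is the climb from the complex of the two partners? On the geometries optimised at B3LYP-D3(BJ)/def2-SVP, the saddle point's and those of the minima on both sides, the barrier in electronic energy above the complex of the two partners in the gas phase comes to 9.4 kcal/mol at B3LYP-D3(BJ)/def2-SVP, 10.4 kcal/mol at B3LYP/6-31G(d), 8.0 kcal/mol at PBE0-D3(BJ)/def2-SVP, 11.9 kcal/mol at ωB97X-D/def2-TZVP and 10.2 kcal/mol at ωB97M-V/def2-TZVP. The blind forecast of 7.5 kcal/mol for the barrier in electronic energy above the complex of the two partners at ωB97M-V/def2-TZVP//B3LYP-D3(BJ)/def2-SVP in the gas phase was 2.7 kcal/mol too low.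

The cost of bending the partners into the geometry of the saddle point comes next. The electronic distortion energy of partner B at B3LYP-D3(BJ)/def2-SVP in the gas phase, 7.4 kcal/mol, is smaller than that of partner A, 9.2 kcal/mol. Next to these stands an electronic interaction energy of -15.3 kcal/mol between the two distorted partners at the transition state at B3LYP-D3(BJ)/def2-SVP in the gas phase. For the step as a whole, the calculation gives a -91.9 kcal/mol reaction energy between the minima at the two ends of the path, in electronic energy at ωB97M-V/def2-TZVP//B3LYP-D3(BJ)/def2-SVP in the gas phase.

How far apart do the reacting carbons stand at the saddle point, which has a single imaginary frequency of 345i cm-1? The optimised structure has C3-C1 at 2.47 Å at the transition state. The forecast of 2.55 Å for C3-C1 was 0.08 Å too long, which counts as a hit. The other forming bond appears with C6-C7 at 2.48 Å. The forecast of 2.20 Å for C6-C7 was 0.28 Å too short. At the other end of the path, the ring holds C3-C1 at 1.49 Å at the product end of the path and C6-C7 at 1.50 Å.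

The motion across the saddle point can be described as well. C3-C1 makes up 31% of the stretching of the two forming bonds in the imaginary mode, and C6-C7 makes up 69% of the stretching of the two forming bonds in the imaginary mode. The path runs in one stage.

How far have the bonds come at this point? By bond order is meant the Wiberg bond order in the IAO basis, by charge the IAO charge, at B3LYP-D3(BJ)/def2-SVP. The bond order of C3-C1 at the transition state, 0.20, and that of C6-C7, 0.21, are about the same. The two bonds of the partners stand at a bond order of 2.64 for C1-C7 at the transition state and a bond order of 1.46 for C6-N5. Between the partners, partner A has given up 0.12 e of charge at the transition state, and partner B has taken up 0.12 e of charge at the transition state. C3-C1 has covered 19% of the way to its product bond order at the transition state, and C6-C7 has covered 21% of the way to its product bond order. At the transition state, C6-C7 and C3-C1 are about equally far along. The two forming bonds have made 20% of their change in bond order on average at the transition state. The blind forecast that the transition state would be early holds: the transition state is early.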